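Two bonds have to break in `CCOC(=O)[C:3]1=[C:9](C(C)(C)C)[O:8][C:2](=[O:1])[C:7]1=[O:4]>>CCOC(=O)[C:3]([C:9](C(C)(C)C)=[O:8])=[C:7]=[O:4].[C-:2]#[O+:1]`: O8-C2 and C2-C7. No new bond has to be made between atoms that start apart; everything else in this step is a change of bond order between atoms that are already joined. Reactant, for my own later reference: `CCOC(=O)[C:3]1=[C:9](C(C)(C)C)[O:8][C:2](=[O:1])[C:7]1=[O:4]`, a five-membered ring that runs C3, C9, O8, C2, C7 and back to C3. Products: `CCOC(=O)C(=C=O)C(=O)C(C)(C)C`, an open chain, and `[C-]#[O+]`, carbon monoxide.

As drawn, from left to right, this step is a loss of carbon monoxide from a furan-2,3-dione to an alpha-oxoketene.

Walking round the ring as drawn. C3 and C9 share the ring's carbon-carbon double bond. O8 is the ring oxygen, singly bonded to C9 on one side and to C2 on the other. C2 is a ring carbonyl carbon with O1 as its oxygen, and C7 next to it is a second ring carbonyl carbon with O4 as its oxygen. So the two carbonyl groups sit side by side, joined through C2-C7.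

Now the atoms that go. C2 and O1 are the whole of the small product: once O8-C2 and C2-C7 are broken, C2 has O1 as its sole partner. C2-O1 rises to a triple bond, drawn with a formal minus charge on C2 and a formal plus charge on O1.

Now the atoms that stay. The ring is gone, and what remains is the chain O8, C9, C3, C7, O4. O8-C9 rises to a double bond, which makes C9 a ketone carbon. C3-C9 drops to a single bond. C7-C3 rises to a double bond, which gives the ketene unit with C3, C7 and O4 in a row. C7-O4 is drawn double on both sides.

What the reacting atoms carry. C3 bears the ethyl ester group, bonded through the ester's carbonyl carbon, on both sides of the arrow. C9 bears the tert-butyl group, also on both sides. C2 and C7 bear no substituent beyond their own oxygens. In the open chain, C3 has three carbon neighbours: the ester carbon, C9 and C7.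

A bond's progress is the share made of its change in Wiberg bond order from end to end of the path; the energies, electronic, in the gas phase, at B3LYP-D3(BJ)/def2-SVP, count from the minimum at the reactant end of the path. 31.3 kcal/mol is the barrier, +15.9 kcal/mol the reaction energy. The saddle point has O8-C2 at 2.08 Å (bond order 0.22) and C2-C7 at 2.13 Å (bond order 0.32). The 294 steps of its class, computed alike, have a median of 68% for how far the two breaking bonds have come at the saddle point, and eight of ten lie between 66% and 73%; here it is 70% on the mean: this step lies inside that span. Up to a reaction energy of +19.0 kcal/mol, their median, these steps make up the less uphill half, with saddle points at a median of 67%; the other half at 72%: in this class the bonds have come less far at the saddle points of the less uphill steps; this step is of the less uphill half. Beside two other classes computed alike, from the most downhill on, each with its median reaction energy and the median of how far the bonds have come at its saddle points: a 1,3-dipolar cycloaddition of a nitrile oxide to an alkene, 1,474 steps: -34.6 kcal/mol, 26%; a 1,3-dipolar cycloaddition of an azide to an alkene, 468 steps: -20.4 kcal/mol, 35%; this step's class, 294 steps: +19.0 kcal/mol, 68%. Of every 100 steps of this step's class 80 have the bond in O8-C2's place further along at the saddle point, 0 the one in C2-C7's place, and in 20 the two are level or no call can be made; for this step no call can be made. Within 5 points of the median of this step's class: there lie eight of ten or more of its steps, and so much a next step of the class has to allow for; less far the less uphill that next step is. At the more reliable ωB97M-V/def2-TZVP the median reaction energy for the 1,3-dipolar cycloaddition of a nitrile oxide to an alkene would be about -45 kcal/mol in place of -34.6 kcal/mol.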